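Bonds to sort out, reading `N#Cc1cccc([C@H:6]2[CH2:4][CH:7]=[N:3]2)c1>>N#Cc1cccc(/[CH:6]=[N:3]/[CH:7]=[CH2:4])c1`: C4-C6 breaks, C4-C7 rises to a double bond, N3-C6 rises to a double bond, and C7-N3 drops to a single bond.

As drawn, from left to right, this step is a four-electron ring opening of a 1-azetine.

Now the reactant, atom by atom. `N#Cc1cccc([C@H:6]2[CH2:4][CH:7]=[N:3]2)c1` has a four-membered ring made of C6, C4, C7 and N3. Going round it: C6 is bonded to C4 and to N3, C4 is bonded to C7, and C7 is joined to N3 by the one double bond of that ring. C6 is the saturated carbon that carries the substituent, an aryl group, plus one hydrogen. The aryl group is a benzene ring with a cyano group meta to the carbon bonded to C6. C6 is also a stereocentre, drawn as a single enantiomer. C4 is a methylene carbon with two hydrogens and no other group. C7 carries one hydrogen. N3 carries no hydrogen and no group at all; its two neighbours are C6 and C7.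

Then the product. `[CH2:4]=[CH:7]/[N:3]=[CH:6]/c1cccc(C#N)c1` is an open chain, an azadiene, with the atoms in the order C6, N3, C7, C4. C6 has three neighbours here: the aryl group, one hydrogen and N3, to which it is doubly bonded. That double bond is drawn with E geometry, and no stereocentre stands at C6 any more. C7 still carries one hydrogen, has a single bond to N3 and is doubly bonded to C4. C4 is now a terminal methylene, still with its two hydrogens.

Quick bookkeeping for later. Each labelled carbon has the same number of hydrogens on both sides of the arrow, so no hydrogen moves in this step. The benzene ring and the cyano group are drawn unchanged. No bond forms between atoms that were unconnected: C4-C7, C7-N3 and N3-C6 all exist in the reactant and differ by bond order alone, and C4-C6 is the one connection that goes. Of the four labelled atoms, C6 alone bears a group other than hydrogen, and that is the aryl group.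

How far a bond has come means the share that it has made of its change in Wiberg bond order between the path's two ends; energies are electronic, at B3LYP-D3(BJ)/def2-SVP, in the gas phase, counted from the minimum at the reactant end of the path.

This step's barrier is 26.6 kcal/mol and its reaction energy -12.7 kcal/mol.

The saddle point has C4-C6 at 2.10 Å (bond order 0.57).

The breaking bond has come 44% of its way at the saddle point; the 284 steps of its class computed alike show a median of 46%, eight of ten between 44% and 50%: this step lies at the lower edge of that span.

Cut in two at their median reaction energy, -6.2 kcal/mol, these steps part so: the more downhill half has its saddle points at a median of 45%, the other half at 47%: in this class the bonds have come less far at the saddle points of the more downhill steps; this step is of the more downhill half.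

Three classes computed alike, in the order of their median reaction energies, each with that median and with the median of how far the bonds have come at its saddle points: a 1,3-dipolar cycloaddition of a nitrile ylide to an alkene, 166 steps: -61.9 kcal/mol, 23%; a Claisen-type [3,3]-sigmatropic rearrangement of an allyl vinyl or allyl aryl ether, sulfide or amine, 2,117 steps: -16.3 kcal/mol, 44%; this step's class, 284 steps: -6.2 kcal/mol, 46%. At the more reliable ωB97M-V/def2-TZVP the median reaction energy for the 1,3-dipolar cycloaddition of a nitrile ylide to an alkene would be about -70 kcal/mol in place of -61.9 kcal/mol.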